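The diene `[CH2:4]=[CH:5]/[CH:2]=[CH:3]/C#N` carries a cyano group on C3, one end of its four-carbon chain, while the other end, C4, is an unsubstituted methylene carbon. In the alkene `[CH2:7]=[CH:1][N+](=O)[O-]` the nitro group sits on C1, and C7 is again a methylene end. With labels, the step is `N#C/[CH:3]=[CH:2]/[CH:5]=[CH2:4].O=[N+]([O-])[CH:1]=[CH2:7]>>N#C[C@H:3]1[CH:2]=[CH:5][CH2:4][CH2:7][C@H:1]1[N+](=O)[O-]`. Two bonds form, C4-C7 and C3-C1, so the methylene ends meet each other and the two substituted carbons become neighbours in the cyclohexene ring of the product. C5-C2 rises to a double bond. C4-C5, C2-C3 and C7-C1 each drop to a single bond. At the transition state the reacting atoms form a ring of six atoms, in the endo arrangement.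

How high is the barrier of this one saddle point? The question has several answers, and each depends on what kind of energy is meant and from where the climb is counted. A convention comes first: unless something else is named, an energy here is an electronic energy at ωB97M-V/def2-TZVP on geometries from B3LYP-D3(BJ)/def2-SVP in the gas phase, and a barrier is counted from the separated molecules. Under it, the calculation gives a 17.7 kcal/mol barrier in electronic energy above the separated molecules at ωB97M-V/def2-TZVP//B3LYP-D3(BJ)/def2-SVP in the gas phase.

What do the vibrations do to this figure? With the zero-point term included, the result is a 19.8 kcal/mol barrier in electronic energy with zero-point energy above the separated molecules at ωB97M-V/def2-TZVP//B3LYP-D3(BJ)/def2-SVP in the gas phase. The thermal terms then lead to an 18.8 kcal/mol barrier in enthalpy above the separated molecules at ωB97M-V/def2-TZVP//B3LYP-D3(BJ)/def2-SVP in the gas phase. The next kind of energy yields a 33.2 kcal/mol barrier in free energy (harmonic, 1 atm) above the separated molecules at ωB97M-V/def2-TZVP//B3LYP-D3(BJ)/def2-SVP in the gas phase. How are the softest vibrations to be handled? Treating them separately, the same saddle point shows a 33.6 kcal/mol barrier in free energy (low modes after Grimme, 1 atm) above the separated molecules at ωB97M-V/def2-TZVP//B3LYP-D3(BJ)/def2-SVP in the gas phase. A free energy also refers to a standard state, which for a dissolved species is a fixed reference concentration of one mole per litre in place of a fixed reference pressure of the gas. Referred to that concentration, the computed value is a 31.7 kcal/mol barrier in free energy (low modes after Grimme, 1 M) above the separated molecules at ωB97M-V/def2-TZVP//B3LYP-D3(BJ)/def2-SVP in the gas phase.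

From where is the climb counted? The two molecules can meet in a complex ahead of the saddle point, and this complex is a second starting point. Measured from it, the optimised structures give an 18.4 kcal/mol barrier in electronic energy above the complex of the two partners at ωB97M-V/def2-TZVP//B3LYP-D3(BJ)/def2-SVP in the gas phase. The free energy from the same starting point comes out as a 22.2 kcal/mol barrier in free energy (low modes after Grimme, 1 atm) above the complex of the two partners at ωB97M-V/def2-TZVP//B3LYP-D3(BJ)/def2-SVP in the gas phase. How wide is the gap between the two zeros at the level of the geometries themselves? There, counted from the complex of the two partners the barrier in electronic energy at B3LYP-D3(BJ)/def2-SVP in the gas phase is 2.4 kcal/mol higher than counted from the separated molecules. One caution: in a basis of this size each partner borrows the other's basis functions once the two are close, which lowers the complex and the transition state by a few kcal/mol against the separated molecules (basis-set superposition).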